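`C=CC/[N+:3]([O-:9])=[CH:8]/c1ccccc1.C[C:6]#[CH:2]`

Two bonds have to be made in this step, C8-C6 and O9-C2, and the reaction as drawn is `C=CC/[N+:3]([O-:9])=[CH:8]/c1ccccc1.C[C:6]#[CH:2]>>C=CC[N:3]1[O:9][CH:2]=[C:6](C)[C@H:8]1c1ccccc1`. On the left, C8 carries the phenyl ring and is doubly bonded to N3, which bears the allyl chain and O9, with a positive formal charge on N3 and a negative one on O9. C6 and C2 are the two carbons of the triple bond, and C6 carries the methyl group. On the right, C8-N3 drops to a single bond, C6-C2 is a double bond, and a five-membered ring of N3, O9, C2, C6 and C8 stands closed.

The step drawn here, read from left to right, is a 1,3-dipolar cycloaddition of a nitrone to an alkyne.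

How high is the barrier of this step, and which barrier is meant when one number is quoted? How far do the kind of energy, the level of theory and the medium move that number?

The level is ωB97M-V/def2-TZVP//B3LYP-D3(BJ)/def2-SVP in the gas phase, the energies are given in electronic energy and a barrier is counted from the separated molecules, unless something else is named. For this saddle point the calculation gives a barrier of 17.5 kcal/mol above the separated molecules, in electronic energy at ωB97M-V/def2-TZVP//B3LYP-D3(BJ)/def2-SVP in the gas phase. The first correction brings a barrier of 18.6 kcal/mol above the separated molecules, in electronic energy with zero-point energy at ωB97M-V/def2-TZVP//B3LYP-D3(BJ)/def2-SVP in the gas phase. Enthalpy then gives a barrier of 18.0 kcal/mol above the separated molecules, in enthalpy at ωB97M-V/def2-TZVP//B3LYP-D3(BJ)/def2-SVP in the gas phase.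

The free energy of activation is the difference in free energy between the saddle point and the separated reactants in a chosen standard state. In the harmonic treatment the calculation has a barrier of 30.4 kcal/mol above the separated molecules, in free energy (harmonic, 1 atm) at ωB97M-V/def2-TZVP//B3LYP-D3(BJ)/def2-SVP in the gas phase. A change of standard state brings a barrier of 28.5 kcal/mol above the separated molecules, in free energy (harmonic, 1 M) at ωB97M-V/def2-TZVP//B3LYP-D3(BJ)/def2-SVP in the gas phase. With the low modes treated differently, the figure is a barrier of 30.7 kcal/mol above the separated molecules, in free energy (low modes after Grimme, 1 atm) at ωB97M-V/def2-TZVP//B3LYP-D3(BJ)/def2-SVP in the gas phase. The matching value for the other standard state is a barrier of 28.8 kcal/mol above the separated molecules, in free energy (low modes after Grimme, 1 M) at ωB97M-V/def2-TZVP//B3LYP-D3(BJ)/def2-SVP in the gas phase.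

Turning to the electronic method, level after level on the same structures (the saddle point and the minima on both sides, from B3LYP-D3(BJ)/def2-SVP), the barrier in electronic energy above the separated molecules in the gas phase reads 13.3 kcal/mol at B3LYP-D3(BJ)/def2-SVP, 18.0 kcal/mol at B3LYP-D3(BJ)/def2-TZVP, 15.8 kcal/mol at PBE0-D3(BJ)/def2-TZVP, 15.3 kcal/mol at ωB97X-D/def2-SVP and 17.5 kcal/mol at ωB97M-V/def2-TZVP. Taken one at a time, from B3LYP-D3(BJ)/def2-SVP to B3LYP-D3(BJ)/def2-TZVP//B3LYP-D3(BJ)/def2-SVP the barrier, counted from the separated molecules, rises by 4.7 kcal/mol; both barriers are in electronic energy in the gas phase. Next, from B3LYP-D3(BJ)/def2-SVP to PBE0-D3(BJ)/def2-TZVP//B3LYP-D3(BJ)/def2-SVP the barrier, counted from the separated molecules, rises by 2.5 kcal/mol; both barriers are in electronic energy in the gas phase. Finally among the levels, from B3LYP-D3(BJ)/def2-SVP to ωB97X-D/def2-SVP//B3LYP-D3(BJ)/def2-SVP the barrier, counted from the separated molecules, rises by 2.0 kcal/mol; both barriers are in electronic energy in the gas phase.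

The medium comes last, with two continuum models for each of two solvents. For one solvent, going from the gas phase to a conductor-like polarizable continuum model of acetonitrile at B3LYP-D3(BJ)/def2-SVP, in electronic energy, raises the barrier, counted from the separated molecules, by 3.8 kcal/mol, and going from the gas phase to the SMD (solvation model based on density) continuum model of acetonitrile at B3LYP-D3(BJ)/def2-SVP, in electronic energy, raises the barrier, counted from the separated molecules, by 3.9 kcal/mol. For the other solvent, going from the gas phase to a conductor-like polarizable continuum model of toluene at B3LYP-D3(BJ)/def2-SVP, in electronic energy, raises the barrier, counted from the separated molecules, by 2.1 kcal/mol, and going from the gas phase to the SMD (solvation model based on density) continuum model of toluene at B3LYP-D3(BJ)/def2-SVP, in electronic energy, raises the barrier, counted from the separated molecules, by 2.6 kcal/mol.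

The step ends with a reaction energy of -36.8 kcal/mol between the minima at the two ends of the path, in electronic energy at B3LYP-D3(BJ)/def2-SVP in the gas phase. The calculation also has a reaction energy of -40.9 kcal/mol between the minima at the two ends of the path, in electronic energy at ωB97M-V/def2-TZVP//B3LYP-D3(BJ)/def2-SVP in the gas phase.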